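`COc1ccc([C:7]2=[CH:2][S:9][C@@H:3]2C)cc1`

What does the group on C7 do to the barrier for breaking S9-C3?

I begin with the drawing of the 4-methoxyphenyl member: `COc1ccc([C:7]2=[CH:2][S:9][C@@H:3]2C)cc1>>COc1ccc(/[C:7]([CH:2]=[S:9])=[CH:3]\C)cc1`. The ring in the reactant has four atoms, one of them sulfur. I read the bonds off the drawing. S9-C3 breaks, and the ring opens. S9-C2 rises to a double bond. C7-C3 rises to a double bond. C2-C7 drops to a single bond.

Now the partner: `COC(=O)[C:7]1=[CH:2][S:9][C@H:3]1C`. Same ring, same methyl group on C3. The one difference is the group on C7: methoxycarbonyl here, 4-methoxyphenyl there. C7 is bonded to C3, and C3 is one end of the breaking bond. So the change sits next to an atom that loses a bond.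

I have three questions. How high is the barrier with each group? How long is S9-C3 at each transition state? What charge sits on each end of that bond? I take them in this order.

I need an energy scale now. What follows is electronic energy at ωB97M-V/def2-TZVP on geometries from B3LYP-D3(BJ)/def2-SVP in the gas phase, with each barrier counted from the reactant at its lowest located minimum, wherever nothing else is named. Barriers, then. In the calculation, going from the 4-methoxyphenyl member to the methoxycarbonyl member lowers the barrier in electronic energy above the reactant at its lowest located minimum at ωB97M-V/def2-TZVP//B3LYP-D3(BJ)/def2-SVP in the gas phase by 1.3 kcal/mol, from 27.7 kcal/mol to 26.4 kcal/mol. I note that and move on.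

Now the two transition states. The transition state is central in both members. Charges are IAO charges and bond orders are Wiberg bond orders in the IAO basis, at B3LYP-D3(BJ)/def2-SVP. I go straight to the breaking bond. S9-C3 at the transition state of the methoxycarbonyl member, 2.51 Å, is longer than that bond at the transition state of the 4-methoxyphenyl member, 2.47 Å.

Next, the sulfur end of that bond. The 4-methoxyphenyl member has a charge of -0.08 e on S9 at the transition state of the 4-methoxyphenyl member. The methoxycarbonyl member has a charge of -0.06 e on S9 at the transition state of the methoxycarbonyl member.

Where does each step end? Each product is an open chain with a carbon-sulfur double bond. Between ring and open chain, the reaction energy in electronic energy between the reactant and the product, each at its lowest located minimum at ωB97M-V/def2-TZVP//B3LYP-D3(BJ)/def2-SVP in the gas phase for the 4-methoxyphenyl member, -0.1 kcal/mol, is lower than that for the methoxycarbonyl member, 2.6 kcal/mol.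

Back to the transition states, and to C3, the atom beside the varied group. The charge on C3 at the transition state of the methoxycarbonyl member, 0.03 e, is more positive than that at the transition state of the 4-methoxyphenyl member, -0.02 e.

Does the barrier go with the charge on C3?

In this pair the lower barrier in electronic energy above the reactant at its lowest located minimum at ωB97M-V/def2-TZVP//B3LYP-D3(BJ)/def2-SVP in the gas phase goes with the more positive charge on C3 at the transition state.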